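`C1C[N+:9]([O-:3])=[CH:2]C1.CO/[CH:6]=[CH:5]/C`

Start with the ring of five reacting atoms and check it atom by atom: C2, N9, O3, C5 and C6. The step as drawn is `C1C[N+:9]([O-:3])=[CH:2]C1.CO/[CH:6]=[CH:5]/C>>CO[C@H:6]1[C@@H:2]2CCC[N:9]2[O:3][C@@H:5]1C`. As drawn, from left to right, this step is a 1,3-dipolar cycloaddition of a nitrone to an alkene.

Read the left side with suspicion. The cyclic molecule is a five-membered ring in which N9 carries a formal positive charge and is double bonded to C2, while O3, attached to N9, carries a formal negative charge. C2 bears one hydrogen. In the open-chain molecule, C6 and C5 are joined by a double bond; C6 bears the methoxy group and C5 bears the methyl group.

Now the right side. Two bonds form: C2-C6 and O3-C5. Two drawn double bonds go: C2-N9 drops to a single bond, and C6-C5 drops to a single bond. O3 stays attached to N9 in the drawing, and the formal charges are gone. The new five-membered ring shares N9 and C2 with the old one. The transition state in the calculation is the endo one, with methyl as the reference group.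

A drawing carries no energy, and a sceptic wants the terms named. Terms next: here the level is B3LYP-D3(BJ)/def2-SVP in the gas phase, energies are told in electronic energy and a barrier is measured from the complex of the two partners, save where something else is named. Likewise, by bond order is meant the Wiberg bond order in the IAO basis.

Take the two pairs of atoms that must meet, C2 with C6 and O3 with C5. How far apart do they stand partway up the climb, and what is the energy at that point? In the calculation, 24% into the stretch of the path in which the bonds change, the electronic energy at B3LYP-D3(BJ)/def2-SVP in the gas phase stands at 17.0 kcal/mol above the complex of the two partners; C2-C6 is 2.38 Å long (bond order 0.14), O3-C5 is 2.31 Å long (0.13).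

Where does the transition state lie? The transition state lies at 51% of the stretch of the path in which the bonds change.

Is that position early or late, going by the bond orders of C2-C6 and O3-C5? Early or late is judged here by the bond orders: on average the two forming bonds have come 44% of their way at the transition state (early under 40%, late over 60%), which makes it central; the place on the way, in per cent of the stretch, is a second measure.

How high is the barrier that these five atoms have to cross? The calculation gives a 24.4 kcal/mol barrier above the complex of the two partners, in electronic energy at B3LYP-D3(BJ)/def2-SVP in the gas phase. Right beside it stands a 27.2 kcal/mol barrier above the complex of the two partners, in electronic energy at ωB97M-V/def2-TZVP//B3LYP-D3(BJ)/def2-SVP in the gas phase. Along the path the bonds change in one stage.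

Now test C2-C6 and O3-C5 once more on the far side of the saddle point: what lengths and bond orders do they show there, and what is the energy? 76% into the stretch of the path in which the bonds change, the electronic energy at B3LYP-D3(BJ)/def2-SVP in the gas phase stands at 14.5 kcal/mol above the complex of the two partners; C2-C6 is 1.82 Å long (bond order 0.77), O3-C5 is 1.82 Å long (0.68). The path goes on beyond the point at 76% of that stretch: the energy there is still 25.9 kcal/mol above the minimum at the product end of the path. For the whole step the calculation returns a reaction energy of -11.4 kcal/mol between the minima at the two ends of the path, in electronic energy at B3LYP-D3(BJ)/def2-SVP in the gas phase.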